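The bonds to make in `o1[cH:9][cH:3][cH:4][cH:1]1.CN(C)C(=O)[CH:8]=[CH2:2]>>CN(C)C(=O)[C@H:8]1[C@@H:1]2O[C@@H:9]([CH:3]=[CH:4]2)[CH2:2]1` are C9-C2 and C1-C8. Two bonds form, and what gives way is double-bond character: C2-C8 drops to a single bond, C9-C3 drops to a single bond, C4-C1 drops to a single bond, and C3-C4 rises to a double bond. Let us read the atoms off the drawing. C9 and C1 are the two carbons beside the oxygen of the five-membered ring, and C3 and C4 are the other two ring carbons. C2 is the methylene end of the alkene, and C8 carries the dimethylamide group. In the product the oxygen bridges C9 and C1.

As drawn, from left to right, this step is a Diels-Alder reaction.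

At the saddle point of this step the reacting atoms form a ring of six atoms, and its shape is endo, with the amide carbonyl group s-cis to the C2-C8 double bond. We take the saddle point and the minima on both sides from optimisation at B3LYP-D3(BJ)/def2-SVP, and each other level on our board is a single point on those geometries.

How high is the barrier at the level of the optimisation? What does moving to each of the other levels do to that number? And what separates the two sides of the step in energy?

The setting, unless another is named: electronic energy, B3LYP-D3(BJ)/def2-SVP, the gas phase, with a barrier measured from the separated molecules.

We want the shifts in hand before any barrier, taking one level at a time. For our opening single point, in electronic energy in the gas phase, the change from B3LYP-D3(BJ)/def2-SVP to B3LYP/6-31G(d)//B3LYP-D3(BJ)/def2-SVP raises the barrier, counted from the separated molecules, by 8.0 kcal/mol. Next on the board, in electronic energy in the gas phase, the change from B3LYP-D3(BJ)/def2-SVP to M06-2X/6-311+G(d,p)//B3LYP-D3(BJ)/def2-SVP raises the barrier, counted from the separated molecules, by 2.0 kcal/mol. For the remaining single point, in electronic energy in the gas phase, the change from B3LYP-D3(BJ)/def2-SVP to PBE0-D3(BJ)/def2-SVP//B3LYP-D3(BJ)/def2-SVP lowers the barrier, counted from the separated molecules, by 3.6 kcal/mol.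

Now we write down the barriers themselves, beginning at the level of the optimisation. There the calculation gives a barrier that comes to 14.2 kcal/mol in electronic energy above the separated molecules at B3LYP-D3(BJ)/def2-SVP in the gas phase. Our opening single point carries a barrier that comes to 22.2 kcal/mol in electronic energy above the separated molecules at B3LYP/6-31G(d)//B3LYP-D3(BJ)/def2-SVP in the gas phase. The next entry on the board is a barrier that comes to 16.2 kcal/mol in electronic energy above the separated molecules at M06-2X/6-311+G(d,p)//B3LYP-D3(BJ)/def2-SVP in the gas phase. The remaining single point closes the column with a barrier that comes to 10.6 kcal/mol in electronic energy above the separated molecules at PBE0-D3(BJ)/def2-SVP//B3LYP-D3(BJ)/def2-SVP in the gas phase.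

We turn to the two sides of the step, the separate starting molecules against the product. At the level of the optimisation we write a reaction energy that comes to -10.5 kcal/mol in electronic energy between the separate, relaxed molecules of the two sides at B3LYP-D3(BJ)/def2-SVP in the gas phase. Our opening single point carries a reaction energy that comes to -4.5 kcal/mol in electronic energy between the separate, relaxed molecules of the two sides at B3LYP/6-31G(d)//B3LYP-D3(BJ)/def2-SVP in the gas phase. Then comes a reaction energy that comes to -14.1 kcal/mol in electronic energy between the separate, relaxed molecules of the two sides at M06-2X/6-311+G(d,p)//B3LYP-D3(BJ)/def2-SVP in the gas phase. The column closes with a reaction energy that comes to -19.6 kcal/mol in electronic energy between the separate, relaxed molecules of the two sides at PBE0-D3(BJ)/def2-SVP//B3LYP-D3(BJ)/def2-SVP in the gas phase.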